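`CC[N+:5](=[CH2:7])[O-:4].C/[CH:8]=[N:2]/C`

Two bonds have to be made, C7-N2 and O4-C8, in `CC[N+:5](=[CH2:7])[O-:4].C/[CH:8]=[N:2]/C>>CC[N:5]1[CH2:7][N:2](C)[C@H:8](C)[O:4]1`.

As drawn, from left to right, this step is a 1,3-dipolar cycloaddition of a nitrone to an imine.

Which molecules meet? The nitrone on the left has N5 bonded to an ethyl group, to O4 and, by a double bond, to the methylene carbon C7; N5 bears a positive formal charge and O4 a negative one. In the imine, a double bond joins C8 to N2; C8 carries a methyl group and a hydrogen, and N2 a methyl group.

What is lost? Neither partner gives up a bond outright: C7-N5 drops to a single bond, and N2-C8 drops to a single bond.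

What stands on the right? One molecule with no formal charges, a saturated ring of five atoms: O4, N5, C7, N2 and C8. C8 now bears O4, N2, its methyl group and its hydrogen, and is drawn as a stereocentre.

A reaction energy is the difference between the separate, relaxed molecules of the two sides; all energies are electronic energies in the gas phase; the geometries come from B3LYP-D3(BJ)/def2-SVP and stay the same at both levels.

At B3LYP/def2-SVP this step's reaction energy is -16.2 kcal/mol; at B3LYP-D3(BJ)/def2-SVP it is -22.8 kcal/mol: a shift of -6.6 kcal/mol.

For this class (73 counted steps), the median shift is -7.5 kcal/mol, with eight of ten between -8.5 kcal/mol and -6.2 kcal/mol; this step is among those counted and lies inside that span.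

On a further step of the class, take 7.5 kcal/mol off the value at B3LYP/def2-SVP, and the result estimates its reaction energy at B3LYP-D3(BJ)/def2-SVP, with a margin of 1.3 kcal/mol, as far as that span reaches from the median; that margin is on the change of level alone.

This step by the rule: -16.2 kcal/mol less 7.5 kcal/mol comes to -23.7 kcal/mol; the value computed at B3LYP-D3(BJ)/def2-SVP is -22.8 kcal/mol, 0.9 kcal/mol away, inside the margin.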